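Class, the forecaster's first thought on seeing `CC(=O)[C:4]#[N+:9][O-:6].CC(C)(C)[C:1]#[C:7]C>>CC(=O)[c:4]1[n:9][o:6][c:7](C)[c:1]1C(C)(C)C` was that C4 and O6 should add across C1 and C7 in one event, with no intermediate on the way. As drawn, from left to right, this step is a 1,3-dipolar cycloaddition of a nitrile oxide to an alkyne. Partner A is `CC(=O)[C:4]#[N+:9][O-:6]`, which bears C4, O6 and N9, and partner B is `C[C:7]#[C:1]C(C)(C)C`, which bears C1 and C7.

Read the drawing with me. Which atoms have to find each other? C4 bonds to C1, and O6 bonds to C7, so two bonds form and a five-membered ring closes through C4, N9, O6, C7 and C1. Which groups ride on these atoms? C4 carries the acetyl group, C1 carries the tert-butyl group, and C7 carries a methyl group. O6 is the terminal atom of its chain, joined only to N9, and it bears the formal negative charge, while N9 bears the formal positive one. You can also see that in the product the acetyl group and the tert-butyl group stand on neighbouring ring atoms, and that the methyl group stands on the ring atom joined to oxygen.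

Now follow the forecaster's reasoning from this drawing. What should the acetyl group do? The forecaster reasoned that it would draw electron density away from the nitrile oxide and lower that molecule's empty orbital. It reasoned that the filled orbital of the alkyne would then feed into that empty orbital, with the largest share at C4. The forecaster judged that the tert-butyl group on C1 would have to pass close by the acetyl group on C4. That close passage should stretch the forming C4-C1 bond, and it should also push the barrier up. And what would the other end do? The forecaster argued that the small oxygen O6 would meet the methyl-bearing C7 with ease, and that this bond could form at a fairly normal distance. Two bonds of like length were expected at the transition state, with the carbon-carbon bond a little the longer. And where on the path would the transition state sit? The forecaster reasoned that swapping the pi bonds for two sigma bonds should make the step strongly exothermic. It concluded that the transition state would be central, and that the electronic match and the penalty from the two neighbouring groups would settle the height of the barrier.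

Now turn to the calculation. What sort of path does it trace? The path runs in one stage, and the saddle point on it has a single imaginary frequency of 345i cm-1.

Take the carbon-carbon bond: the optimised saddle point has C4-C1 at 2.37 Å at the transition state, against C4-C1 at 1.45 Å at the product end of the path. The blind forecast of 2.30 Å for C4-C1 at the transition state is 0.07 Å shorter than the calculated value and counts as a hit. Over on the oxygen side, the same structure has O6-C7 at 2.34 Å, against O6-C7 at 1.36 Å at the product end of the path. The blind forecast of 2.22 Å for O6-C7 at the transition state is 0.12 Å shorter than the calculated value and counts as a hit. Which motion carries the system over the saddle? C4-C1 makes up 59% of the stretching of the two forming bonds in the imaginary mode, and O6-C7 makes up 41% of the stretching of the two forming bonds in the imaginary mode.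

How high is the climb? Unless something else is named, an energy here is an electronic energy with zero-point energy at ωB97M-V/def2-TZVP on geometries from B3LYP-D3(BJ)/def2-SVP in the gas phase, and a barrier is counted from the complex of the two partners. The calculation gives a barrier of 21.7 kcal/mol in electronic energy with zero-point energy above the complex of the two partners at ωB97M-V/def2-TZVP//B3LYP-D3(BJ)/def2-SVP in the gas phase. The blind forecast of 17.0 kcal/mol for the barrier in electronic energy with zero-point energy above the complex of the two partners at ωB97M-V/def2-TZVP//B3LYP-D3(BJ)/def2-SVP in the gas phase lies 4.7 kcal/mol under the calculated value. For the full step, the computed path comes with a reaction energy in electronic energy with zero-point energy between the minima at the two ends of the path at ωB97M-V/def2-TZVP//B3LYP-D3(BJ)/def2-SVP in the gas phase that comes to -73.2 kcal/mol.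

How far have the bonds come at the saddle point? The charges are IAO charges and the bond orders are of Wiberg's kind, in the IAO basis, at B3LYP-D3(BJ)/def2-SVP. The two new links appear as C4-C1 with a bond order of 0.24 at the transition state and O6-C7 with a bond order of 0.17. Turning to the bonds inside the partners, the same structure has N9-O6 with a bond order of 1.47, C4-N9 with a bond order of 2.04 and C1-C7 with a bond order of 2.54. Counted along the path, C4-C1 has made 20% of its change in bond order, and O6-C7 has made 15% of its change in bond order. The two forming bonds have made 18% of their change in bond order on average, with a synchronicity of 0.87 at the transition state. The blind forecast that the transition state would be central does not hold: the transition state is early.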